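`O=c1o[cH:8][cH:1][cH:7][c:9]1C(F)(F)F.CC(C)(C)[C:2]#[CH:5]>>CC(C)(C)[C:2]1=[CH:5][C@H:8]2OC(=O)[C@:9]1(C(F)(F)F)[CH:7]=[CH:1]2`

`O=c1o[cH:8][cH:1][cH:7][c:9]1C(F)(F)F.FC(F)(F)[C:2]#[CH:5]>>O=C1O[C@@H:8]2[CH:1]=[CH:7][C@@:9]1(C(F)(F)F)[C:2](C(F)(F)F)=[CH:5]2`

Taken from left to right as drawn, each of the two reactions is a Diels-Alder reaction of a 2-pyrone with an alkyne.

The tert-butyl member and the trifluoromethyl member start from the same pyrone, a six-membered ring of one oxygen and five carbons. In this ring the carbonyl carbon and C8 are both bonded to the ring oxygen, C8 to C1, C1 to C7 and C7 to C9, and C9, which carries a trifluoromethyl group of its own, is bonded to the carbonyl carbon. The other molecule on the left-hand side is an alkyne in each member: C5 carries hydrogen, and C2 carries the group that differs. On the right-hand side of each reaction stands one bicyclic molecule. C8 and C9 are its bridgeheads, linked by three bridges of two atoms each: C5 and C2, C1 and C7, and the ring oxygen with the carbonyl carbon. Two bonds form: C9-C2 and C8-C5. No pair of bonded atoms comes apart. C2-C5, a triple bond on the left-hand side, stands as a double bond on the right-hand side; C7-C1 rises to a double bond, and C9-C7 and C1-C8 drop to single bonds. The changed group is tert-butyl in the tert-butyl member and trifluoromethyl in the trifluoromethyl member. On both sides it sits on C2, an atom whose bonds change; on the right-hand side, C2 links it to C9 and to C5.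

The structures of reactants and products were optimised once, at B3LYP-D3(BJ)/def2-SVP, and both levels use them; the four reaction energies are electronic energies, computed for the gas phase; a reaction energy is, for both members, the difference between the separate, relaxed molecules of the two sides, left-hand side subtracted from right-hand side; lower means further towards the negative; at 1.0 kcal/mol or less apart, two reaction energies are too close to call.

Taken at B3LYP-D3(BJ)/def2-SVP, the reaction energy is -31.2 kcal/mol in the tert-butyl member's case and -39.7 kcal/mol in the trifluoromethyl member's; the difference comes to 8.5 kcal/mol, and the lower value belongs to the trifluoromethyl member.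

At ωB97M-V/def2-TZVP the reaction energy of the tert-butyl member is -32.1 kcal/mol and that of the trifluoromethyl member -40.9 kcal/mol: a difference of 8.8 kcal/mol, and the trifluoromethyl member lies lower.

Run the trifluoromethyl member's reaction forwards and the tert-butyl member's backwards, on paper: the energy of that exchange is the trifluoromethyl member's reaction energy less the tert-butyl member's.

The step from B3LYP-D3(BJ)/def2-SVP to ωB97M-V/def2-TZVP changes the reaction energy of the tert-butyl member by -0.9 kcal/mol and that of the trifluoromethyl member by -1.2 kcal/mol; that takes the difference from -8.5 kcal/mol to -8.8 kcal/mol: a change of 0.3 kcal/mol.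

From 320 reactions of this class 550 pairs were formed and counted: a reaction energy shifts by 2.0 kcal/mol in the median, a difference by 0.4 kcal/mol (sizes only); eight in ten differences change by 0.9 kcal/mol at most; a lower member is named at B3LYP-D3(BJ)/def2-SVP in 430 pairs; at ωB97M-V/def2-TZVP that member stays lower in 405, gives way in none, and the call is too close in 25; this pair was itself counted for the class.

In the case of one more pair from this class, no correction is applied: the difference at B3LYP-D3(BJ)/def2-SVP is taken over at ωB97M-V/def2-TZVP, and eight times out of ten that misses by 0.9 kcal/mol or less; in 405 of the 430 ranked pairs the lower member stays the same; a difference changes by 0.4 kcal/mol in the median, a reaction energy on its own shifts by 2.0 kcal/mol: at least twice as much; the 0.9 kcal/mol reflects how the differences scatter, not how accurate either level is.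

For this pair the rule is off by 0.3 kcal/mol, a miss within the 0.9 kcal/mol that covers eight pairs in ten; at B3LYP-D3(BJ)/def2-SVP as at ωB97M-V/def2-TZVP, the lower reaction energy belongs to the trifluoromethyl member.

How often such an estimate holds was counted on some computed cases of the class; for further cases it may hold less often.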